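What can be read off the drawings before any number is asked for? The methyl member serves as the template: `C[C:5]([CH:2]=[CH2:3])=[CH2:9].C/[CH:8]=[CH:1]/[N+](=O)[O-]>>C[C:5]1=[CH:2][CH2:3][C@H:1]([N+](=O)[O-])[C@@H:8](C)[CH2:9]1`. One partner is the diene `[CH2:3]=[CH:2][C:5](=[CH2:9])C`, a chain of four carbons running C3, C2, C5, C9. The other is the nitroalkene `C/[CH:8]=[CH:1]/[N+](=O)[O-]`, whose double bond joins C1 and C8. C1 bears the nitro group and C8 bears a methyl group. Two bonds form, C3-C1 and C9-C8. C3-C2, C5-C9 and C1-C8 each drop to a single bond, and C2-C5 rises to a double bond. The product `CC1=CC[C@H]([N+](=O)[O-])[C@@H](C)C1` is a cyclohexene.

What differs from member to member? Only the group on C5. The nitroalkene is the same molecule throughout. The dienes that replace the methyl one are `[CH2:3]=[CH:2][C:5](=[CH2:9])Cl`, `[CH2:3]=[CH:2][C:5](=[CH2:9])C#N`, `[CH2:3]=[CH:2][C:5](=[CH2:9])C(F)(F)F` and `[CH2:3]=[CH:2][C:5](=[CH2:9])F`. Where does C5 sit relative to the new bonds? It is an inner carbon of the diene and is bonded directly to C9. C3 lies two bonds further off, beyond C2. The varied group therefore stands next to one of the diene's reacting ends and away from the other. As drawn, the members fall into two groups. In the chloro and fluoro members a halogen atom with lone pairs is attached to C5. In the methyl, cyano and trifluoromethyl members the atom attached to C5 is a carbon.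

How high is the climb, and how is it counted? The convention has to be fixed once: what follows is electronic energy at ωB97M-V/def2-TZVP on geometries from B3LYP-D3(BJ)/def2-SVP in the gas phase wherever nothing else is named, with each barrier counted from the separated molecules. With that in place, the barrier in electronic energy above the separated molecules at ωB97M-V/def2-TZVP//B3LYP-D3(BJ)/def2-SVP in the gas phase for the methyl member, 17.2 kcal/mol, and that for the chloro member, 18.1 kcal/mol, are about the same. Going on from chlorine to the cyano group, the barrier in electronic energy above the separated molecules at ωB97M-V/def2-TZVP//B3LYP-D3(BJ)/def2-SVP in the gas phase for the chloro member, 18.1 kcal/mol, and that for the cyano member, 18.5 kcal/mol, are about the same. What happens when the group on C5 becomes trifluoromethyl? In the calculation, the barrier in electronic energy above the separated molecules at ωB97M-V/def2-TZVP//B3LYP-D3(BJ)/def2-SVP in the gas phase for the trifluoromethyl member, 17.0 kcal/mol, is lower than that for the cyano member, 18.5 kcal/mol. The remaining neighbour is the fluoro member, and the barrier in electronic energy above the separated molecules at ωB97M-V/def2-TZVP//B3LYP-D3(BJ)/def2-SVP in the gas phase for the trifluoromethyl member, 17.0 kcal/mol, is lower than that for the fluoro member, 18.7 kcal/mol. How wide is the whole spread? The five values span a range of 1.7 kcal/mol between the lowest and the highest value of the barrier in electronic energy above the separated molecules at ωB97M-V/def2-TZVP//B3LYP-D3(BJ)/def2-SVP in the gas phase in the series.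

Which other quantity changes along with the group on C5? The energy of the products comes to mind as a candidate, and here the calculation places the members in rising order of the reaction energy in electronic energy between the separate, relaxed molecules of the two sides at ωB97M-V/def2-TZVP//B3LYP-D3(BJ)/def2-SVP in the gas phase: the trifluoromethyl member, -51.8 kcal/mol; the chloro member, -49.9 kcal/mol, and the cyano member, -49.8 kcal/mol, and the methyl member, -49.7 kcal/mol, and the fluoro member, -48.9 kcal/mol, about the same.

The next thing to know is where along the path the saddle point lies. Such a question needs a definition of terms: charges are IAO charges and bond orders are Wiberg bond orders in the IAO basis, at B3LYP-D3(BJ)/def2-SVP. By that measure, the transition state is early in all five members. Do the two new bonds share the progress evenly? For the template, C9-C8 is further along than C3-C1 at the transition state of the methyl member. For the two halogen members, C9-C8 is further along than C3-C1 at the transition state of the chloro member, and C9-C8 is further along than C3-C1 at the transition state of the fluoro member. How evenly all six bonds change has a number of its own. The optimised structures show a synchronicity of 0.75 at the transition state of the methyl member, a synchronicity of 0.78 at the transition state of the chloro member and a synchronicity of 0.78 at the transition state of the cyano member. For the other two members the values are a synchronicity of 0.81 at the transition state of the trifluoromethyl member and a synchronicity of 0.75 at the transition state of the fluoro member.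

What about the atom that stands next to the varied group? C9 is the reacting carbon bonded to C5, and its charge is the quantity to inspect. The population analysis finds C9 with a charge of -0.27 e at the transition state of the methyl member, C9 with a charge of -0.28 e at the transition state of the chloro member and C9 with a charge of -0.24 e at the transition state of the cyano member. The remaining two have C9 with a charge of -0.25 e at the transition state of the trifluoromethyl member and C9 with a charge of -0.31 e at the transition state of the fluoro member. Does the charge on C9 go along with the barrier in these five members?

Among the five members, in three of the four pairs that differ in both, the lower barrier in electronic energy above the separated molecules at ωB97M-V/def2-TZVP//B3LYP-D3(BJ)/def2-SVP in the gas phase goes with the less negative charge on C9 at the transition state, in the other one with the more negative; in one further pair the barrier differs though that charge does not. The members are compared by their endo transition states, and the exo ones are left out.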